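Let us start with what hangs on the atoms that react, and we write the reaction on the board as drawn: `O=[C:2]=[CH2:4].CC(C(C)C)=[C:7]=[O:6]>>C/C(C(C)C)=[C:7]1\[CH2:4][C:2](=O)[O:6]1`. On the left we have the parent ketene. C4 is a methylene end with two hydrogens on it, and C2 carries its own oxygen and C4. On the right, C7 carries O6, and its other neighbour is a carbon bearing a methyl group and an isopropyl group. So all the alkyl substitution sits next to C7, and the partner's C4 has none. The drawn product has a four-membered ring, and that ring carries an exocyclic double bond to the carbon with the methyl and isopropyl groups. Two bonds form, C4-C7 and C2-O6. C4-C2 drops to a single bond, and C7-O6 drops to a single bond.

As drawn, from left to right, this step is a [2+2] cycloaddition of two ketenes to a 4-alkylidene beta-lactone (the diketene type).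

What would one expect from these structures alone? The forecaster reasoned that C4 should be the nucleophilic end of its ketene and that C7 should be the electrophilic site of its partner. It thought that C4 would reach for C7 with charge shifting onto O6. O6 would then swing in and close onto C2. The forecaster argued that the orthogonal orbitals of a ketene would set up the carbon-carbon contact, and it concluded that C4-C7 should change before C2-O6.

The cost would come next. The forecaster thought that the methyl and isopropyl groups would make C7 a less eager electrophile. It reasoned that the good nucleophile at C4 would keep the cost in check. It also expected a price for bending the two linear ketenes, and it guessed a value for the barrier from all of this.

The forecaster pictured a saddle point with the C4-C7 bond developing and the C2-O6 distance still long, and it judged that geometry to be central. It reasoned that C2-O6 would form in earnest only past the saddle point, and it concluded that the path would run in two stages through a single transition state.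

So we have a list of things to ask: how high the climb is, where its top lies, which bond moves when, and what shape the path has. Now to the calculation and its conventions: unless something else is named, an energy here is an electronic energy at B3LYP-D3(BJ)/def2-SVP in the gas phase, and a barrier is counted from the complex of the two partners. Bond orders are Wiberg bond orders in the IAO basis.

On the board we keep two distances and two bond orders in view, those of C4-C7 and C2-O6. At 25% of the stretch of the path in which the bonds change the electronic energy at B3LYP-D3(BJ)/def2-SVP in the gas phase is 24.5 kcal/mol above the complex of the two partners, with C4-C7 at 1.90 Å (bond order 0.42), C2-O6 at 2.70 Å (0.07).

What lies at the top of the climb? The transition state comes at 42% of the stretch of the path in which the bonds change. The calculation finds a 26.9 kcal/mol barrier in electronic energy above the complex of the two partners at B3LYP-D3(BJ)/def2-SVP in the gas phase. Beside it stands a 27.0 kcal/mol barrier in electronic energy above the complex of the two partners at ωB97M-V/def2-TZVP//B3LYP-D3(BJ)/def2-SVP in the gas phase. The blind forecast of 29.0 kcal/mol for the barrier in electronic energy above the complex of the two partners at B3LYP-D3(BJ)/def2-SVP in the gas phase came out 2.1 kcal/mol too high.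

Do the two bonds change together or one after the other? C4-C7 reaches half of its change at 29% of the stretch of the path in which the bonds change, and C2-O6 reaches half of its change at 69% of that stretch. At the saddle point itself, at the transition state, C2-O6 is less advanced than C4-C7. Turning to the sequence, the blind forecast that C4-C7 would change before C2-O6 along the path holds: along the path C2-O6 lags behind C4-C7. On where the saddle point stands, the forecast that the transition state would be central holds: judged by how far the bond changes have come, the transition state is central.

Now we move on along the path and look again at the same two contacts, with the ring atoms in mind. At 75% of the stretch of the path in which the bonds change the electronic energy at B3LYP-D3(BJ)/def2-SVP in the gas phase is 12.6 kcal/mol above the complex of the two partners, with C4-C7 at 1.53 Å (bond order 0.93), C2-O6 at 1.79 Å (0.60). The point at 75% of that stretch is not the path's end: its energy stands 37.6 kcal/mol above the minimum at the product end of the path. The calculation gives a reaction energy of -25.0 kcal/mol in electronic energy between the minima at the two ends of the path at B3LYP-D3(BJ)/def2-SVP in the gas phase.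

And what shape does the path have as a whole? The blind forecast that the path would run in two stages does not hold: the path has a single stage.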